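Start with the two molecules as drawn. In `C=C/C=C/[c:8]1o[cH:9][cH:7][cH:2]1` a furan ring carries a butadienyl chain on C8, the ring carbon next to the oxygen; the other carbon next to the oxygen, C9, carries a hydrogen, and so do C7 and C2. In `N#C/[CH:5]=[CH:6]/Cl` the double bond C5-C6 has a cyano group on C5 and a chlorine on C6, on opposite sides of the double bond.

Which bonds must change to reach `C=C/C=C/[C@:8]12O[C@H:9]([CH:7]=[CH:2]1)[C@@H:6](Cl)[C@@H:5]2C#N`? C8-C5 forms and C9-C6 forms. C8-C2 drops to a single bond, C7-C9 drops to a single bond, and C5-C6 drops to a single bond. C2-C7 rises to a double bond. The oxygen then bridges C8 and C9 in the product, the cyano-bearing carbon is bonded to the carbon with the chain, and the chain itself is drawn unchanged.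

What shape does the saddle point have? The reacting atoms form a ring of six atoms there, and the approach is endo. This structure, and the minima on both sides of it, were optimised at B3LYP-D3(BJ)/def2-SVP in the gas phase. Every other level named below is a single point on those structures.

How high is the barrier, and how does the number depend on the level that evaluates it? A convention is needed before any energy: unless something else is named, an energy here is an electronic energy at B3LYP-D3(BJ)/def2-SVP in the gas phase, and a barrier is counted from the separated molecules.

What does it do to the barrier to exchange the geometry's own level for the level with the same functional name? In the calculation, set against B3LYP-D3(BJ)/def2-SVP, B3LYP/6-31G(d)//B3LYP-D3(BJ)/def2-SVP raises the barrier, counted from the separated molecules, by 8.1 kcal/mol, both in electronic energy in the gas phase (this shift includes the effect of dropping the dispersion correction).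

What does the next level do, keeping that second basis set? Here, set against B3LYP-D3(BJ)/def2-SVP, M06-2X/6-31G(d)//B3LYP-D3(BJ)/def2-SVP moves the barrier, counted from the separated molecules, by 0.7 kcal/mol, which counts as about the same, both in electronic energy in the gas phase.

What are the barriers themselves, taken in the same order of levels, with the fourth level added at the end? For this saddle point, keeping the structures of the saddle point and of the minima on both sides as B3LYP-D3(BJ)/def2-SVP gave them, the barrier in electronic energy above the separated molecules in the gas phase is 17.0 kcal/mol at B3LYP-D3(BJ)/def2-SVP, 25.1 kcal/mol at B3LYP/6-31G(d), 17.7 kcal/mol at M06-2X/6-31G(d) and 16.0 kcal/mol at PBE0-D3(BJ)/def2-TZVP.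

What of the energy between the two sides, the reactants apart and the bicyclic product? The geometry's own level yields a reaction energy in electronic energy between the separate, relaxed molecules of the two sides at B3LYP-D3(BJ)/def2-SVP in the gas phase that comes to -2.9 kcal/mol. The single point next in the order has a reaction energy in electronic energy between the separate, relaxed molecules of the two sides at B3LYP/6-31G(d)//B3LYP-D3(BJ)/def2-SVP in the gas phase that comes to 4.2 kcal/mol. After it comes a reaction energy in electronic energy between the separate, relaxed molecules of the two sides at M06-2X/6-31G(d)//B3LYP-D3(BJ)/def2-SVP in the gas phase that comes to -10.9 kcal/mol. The list closes with a reaction energy in electronic energy between the separate, relaxed molecules of the two sides at PBE0-D3(BJ)/def2-TZVP//B3LYP-D3(BJ)/def2-SVP in the gas phase that comes to -8.8 kcal/mol.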